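Exam question: which bonds change in `[C:2]([O-:4])(n1c(-c2cc3c(nc2Cl)ccc(N)c3)cc(-c2ccccc2)n1)=O.C(NC)(=O)[CH2:6][Cl:7]>>CNC(=O)[CH2:6][O:4][C:2](n1c(-c2cc3c(ccc(N)c3)nc2Cl)cc(-c2ccccc2)n1)=O.[Cl-:7]`, how far have they changed at the saddle point, and how large is the barrier?

O4 is a carboxylate oxygen with a formal negative charge. It sits on C2, which bears a second oxygen and is joined to a nitrogen of a five-membered ring holding two adjacent nitrogens. That ring of the substrate also carries a phenyl group and a bicyclic ring system with a chlorine and an amino group. In the chloroacetamide, C6 is a methylene carbon that carries Cl7 and stands next to the amide carbonyl carbon, whose nitrogen bears a methyl group. The step is an SN2 attack on an alkyl halide by a carboxylate.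

Two bonds have to change as drawn: O4-C6 forms and C6-Cl7 breaks, which frees Cl7 as chloride. In the product, O4 is bonded to both C2 and C6.

What are the lengths of these two bonds at the saddle point, and how do the three atoms line up there? The computed structure shows lengths of 1.89 Å for O4-C6 and 2.39 Å for C6-Cl7 in the transition structure. Those lengths stand beside C6-Cl7 at 1.78 Å in the path's first minimum and an O4-C6 distance of 1.43 Å at the end of the path. The three atoms show an angle O4-C6-Cl7 of 168° in the transition structure.

What are the bond orders there? For the bonding, Wiberg bond orders and charges are from GFN2-xTB. The saddle point has an O4-C6 bond order of 0.43 at the transition state and a C6-Cl7 bond order of 0.38. The carboxylate carbon enters as well, with a C2-O4 bond order of 1.32.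

Which partner gives up charge? The substrate has given up charge at the transition state, and the chloroacetamide has taken up charge at the transition state.

How large is the barrier? OrbMol v2 (a neural network potential) produced both energies and geometries. The measure is gas-phase free energy (low modes after Grimme, 1 atm and 298 K), from the separate molecules, where nothing else is named. The calculation gives a barrier of 20.7 kcal/mol. The path began from one initial conformer.

Where does the step finish? Computed, it carries a 17.2 kcal/mol reaction energy, between the isolated, relaxed molecules of both sides. The potential was fitted to ωB97M-V in def2-TZVPD. In a polar solvent, which stabilises the halide ion, such an alkylation as a rule runs downhill; the uphill reaction energy holds for the gas phase.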